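`C1COC([N+:2]([BH3-:3])=[CH2:4])O1`

Nitrogen N2 carries three groups in the drawing, `C1COC([N+:2]([BH3-:3])=[CH2:4])O1>>C1COC([N:2]([BH2:3])[CH3:4])O1`: the boron B3 with its three hydrogens, H3 among them; the methylene end C4, joined to N2 by a double bond; and a five-membered ring with two oxygens, attached through the ring carbon that lies between those oxygens. As drawn, from left to right, this step is a hydride shift from boron to carbon in the Lewis adduct of a borane and an imine. The step starts from the Lewis adduct of the borane and the imine, and the B-N bond stays; the saddle point and the path are computed here for that adduct alone, in the gas phase. On the left, N2 bears a formal plus charge and B3 a formal minus charge. H3 passes from B3 to C4: the B3-H3 bond breaks and the H3-C4 bond forms. C4 carries two hydrogens on the left and three on the right, as a methyl group. The C4-N2 bond drops to a single bond. On the right, B3 has two hydrogens, N2 has three single bonds, and neither atom has a formal charge. Barriers are heights above the reactant at its lowest located minimum; one level serves throughout, B3LYP-D3(BJ)/def2-SVP, and the energies are electronic; every structure stays as optimised in the gas phase; a solvent model changes the energy alone. This step has a barrier of 27.0 kcal/mol in the gas phase and one of 30.7 kcal/mol in a conductor-like polarizable continuum model of acetonitrile: a change of +3.7 kcal/mol. In the class as counted, 108 steps, the median of the shifts is +2.7 kcal/mol, and +1.9 kcal/mol to +3.3 kcal/mol is the span of eight in ten; this step is one of the counted; it lies above that span. Should a further step of the class come up, its barrier in the gas phase plus 2.7 kcal/mol stands for the one in the conductor-like model of acetonitrile, the margin being 0.8 kcal/mol (so far does the span reach from its median); the margin takes up the spread of the shift: how near a continuum model comes to a real solvent is another matter. For the step at hand, 27.0 kcal/mol plus 2.7 kcal/mol gives 29.7 kcal/mol; computed in the conductor-like model of acetonitrile, the barrier is 30.7 kcal/mol, and that leaves 1.0 kcal/mol, outside the margin; the barrier in the gas phase, left as it is, lies 3.7 kcal/mol from the value computed in the conductor-like model of acetonitrile.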